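Here is the step, drawn from start to end: `[Pd+:3](<-[P:2](C(C)(C)C)(C(C)(C)C)C(C)(C)C)([c:4]1nc2ccc(cc2cc1/C=C1\SC(=S)N(CCC(=O)O)C1=O)C)<-[OH:6][B-:5]([c:1]1sccc1)(O)O>>[Pd:3]([c:4]1nc2ccc(cc2cc1/C=C1/C(N(C(=S)S1)CCC(=O)O)=O)C)([c:1]1cccs1)(<-[P:2](C(C)(C)C)(C(C)(C)C)C(C)(C)C)<-[OH:6][B:5](O)O`. Both energies and geometries were computed with OrbMol v2, a neural network potential. Begin at the far end of the drawing, at the carboxylic acid. Its chain of methylene groups runs to the nitrogen of a ring of sulfur, nitrogen and carbon, and that ring carries a carbonyl and a thiocarbonyl. From the ring, a carbon-carbon double bond leads to a quinoline with a methyl group on its benzene ring. Follow the quinoline to C4, the carbon beside its nitrogen, and you reach the metal: C4 is bonded to Pd3. Pd3 carries tri-tert-butylphosphine through P2. The last contact is O6, a hydroxyl oxygen that links Pd3 to B5. B5 also holds further hydroxyl groups and a thienyl ring through C1.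

Which group moves, then? Pd3-C1 forms and C1-B5 breaks. What happens here is an aryl transfer from boron to palladium (a transmetalation). Does the thienyl carbon touch the metal before the step begins? C1 already touches Pd3 at the start, though the drawing shows no bond between the two. And what stands opposite what around the metal? Around Pd3, C1 faces P2 and O6 faces C4 at the transition state.

Now follow the shape. What happens to the new bond? In the form it leaves Pd3-C1 is 2.37 Å, at the saddle point 2.15 Å, in the form it reaches 2.05 Å. And the bond to boron? C1-B5 is 1.65 Å in the form it leaves and 2.00 Å at the saddle point. At the transition state B5-O6 measures 1.46 Å; it is 1.53 Å in the form it leaves and 1.40 Å in the form it reaches. Pd3-O6 goes from 2.17 Å in the form it leaves to 2.22 Å at the saddle point. The angle C4-Pd3-C1 is 98° in the form it leaves, 87° in the transition state and 80° in the form it reaches. In the form it leaves Pd3-P2 is 2.35 Å, at the transition state 2.39 Å, in the form it reaches 2.45 Å. The potential approximates ωB97M-V/def2-TZVPD.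

Now turn to the energies. Counting starts at the first minimum, in gas-phase electronic energy. On the way over the top, you cross an 8.5 kcal/mol barrier. The path was traced from one initial conformer. Counted from the start, the final form is 2.8 kcal/mol lower. From there, you face a barrier of 11.3 kcal/mol for the way back. Only this step of the coupling was computed, starting from the bound boronate.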